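A silyl group sits on one ring carbon of a cyclopentadiene and a propanoyl group sits on another, with one ring carbon between them, as drawn here: `CCC(=O)[C:2]1=[CH:9][C@H:8]([SiH3:4])[CH:6]=[CH:1]1>>CCC(=O)[C:2]1=[CH:1][C@@H:6]([SiH3:4])[CH:8]=[CH:9]1`. As drawn, from left to right, this step is a [1,5]-sigmatropic shift of a silyl group around a cyclopentadiene ring.

In the reactant the ring runs C2, C9, C8, C6, C1 and back to C2, five ring atoms in all. C8 is the one saturated ring carbon. It carries the silyl group, through Si4, and one hydrogen, and it has a stereo mark in the drawing. Its two ring neighbours are C9 and C6, and each of these bears one hydrogen and no other group. The double bonds of the reactant lie between C2 and C9 and between C6 and C1, and a single bond joins C1 to C2. The ring therefore holds a diene, and C8 links its two ends.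

The propanoyl group stands on C2. Its carbonyl carbon is bonded straight to that diene carbon, and an ethyl chain runs on from the carbonyl. C2 is next to C9 and next to C1, so the group sits beside two of the carbons whose bonds change, and C2 itself is one of those carbons as well.

Setting the two sides next to each other shows what has to change. Si4 starts on C8 and ends on C6, the ring neighbour of C8 on the side away from C9. Si4-C6 forms and Si4-C8 breaks, so one bond forms and one breaks, both at the silicon. The ring double bonds move as well. C8-C9 rises to a double bond and C1-C2 rises to a double bond, while C6-C1 drops to a single bond and C2-C9 drops to a single bond.

In the product, C6 is the saturated ring carbon, carrying the silyl group, one hydrogen and the stereo mark. C8 now bears one hydrogen and no other group. The propanoyl group is still on C2, which is now double-bonded to C1. Strip off the labels and the two drawings differ in the stereo mark alone.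

A bond's progress is the share made of its change in Wiberg bond order from end to end of the path; the energies, electronic, in the gas phase, at B3LYP-D3(BJ)/def2-SVP, count from the minimum at the reactant end of the path. This step's barrier is 13.3 kcal/mol and its reaction energy -0.7 kcal/mol. The saddle point in numbers: Si4-C6 2.16 Å (bond order 0.42) and Si4-C8 2.16 Å (bond order 0.42). At the saddle point the two forming and breaking bonds have come 50% of their way on the mean; its class, 152 steps computed alike, has a median of 51%, with eight of ten from 49% to 54%: this step lies at the lower edge of that span. Up to a reaction energy of +1.4 kcal/mol, their median, these steps make up the half with the lower reaction energies, with saddle points at a median of 50%; the other half at 52%: in this class the bonds have come less far at the saddle points of the steps with the lower reaction energies; this step is of the half with the lower reaction energies. Beside two other classes computed alike, from the most downhill on, each with its median reaction energy and the median of how far the bonds have come at its saddle points: an intramolecular Diels-Alder reaction, 166 steps: -36.3 kcal/mol, 35%; a hetero-Diels-Alder reaction of a heterodiene with an alkene, 165 steps: -29.0 kcal/mol, 35%; this step's class, 152 steps: +1.4 kcal/mol, 51%.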